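The groups on the reacting atoms can be read straight off the drawing, `[H]/[N:7]=[C:1](\O)C(C)[CH:6]([OH:8])[CH:9]=C>>C=[CH:9][C:1](O)(C(C)[CH:6]=[O:8])[NH2:7]`. C1 carries a hydroxyl group, a double bond to N7, and a chain carbon that bears a methyl group. N7 has one hydrogen and no other substituent beyond C1. The methyl-bearing carbon is the one atom between C1 and C6, and none of its bonds stands among those that change. C6 carries one hydrogen, the hydroxyl oxygen O8 and a vinyl group, attached through its inner carbon C9. The terminal methylene of that vinyl group stays outside the bond changes, and O8 carries H8. The steps of its class are taken from two public data sets and computed anew: those in which the same pattern of bonds between the same elements forms, breaks and changes in order.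

Two bonds form in this step and two break. C1-C9 forms and C6-C9 breaks: the vinyl group, still attached through C9, leaves C6 and is bound to C1, across the methyl-bearing carbon. In the same step O8-H8 breaks and N7-H8 forms, and H8 passes from oxygen to nitrogen. C6-O8 rises to a double bond and C1-N7 drops to a single bond. At the saddle point the reacting atoms C1, C9, C6, O8, H8 and N7 form a ring of six atoms. The product is `C=[CH:9][C:1]([NH2:7])(O)C(C)[CH:6]=[O:8]`: C6 is now the carbon of an aldehyde group, and C1 is a saturated carbon bearing four groups, namely the vinyl group, the hydroxyl group, an amino group with N7 at its centre, and the chain carbon that leads to the aldehyde.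

Gas phase, electronic energies, barriers from the minimum at the reactant end of the path; the geometries come from B3LYP-D3(BJ)/def2-SVP. This step's barrier reads 60.4 kcal/mol at B3LYP/def2-SVP and 59.9 kcal/mol at B3LYP-D3(BJ)/def2-SVP, a move by -0.5 kcal/mol. Eight of ten of the 31 steps of its class computed alike show a move between -1.4 kcal/mol and +0.1 kcal/mol, with a median of -0.7 kcal/mol: this step lies inside that span. What to allow for on a next step of this class computed alike: 0.8 kcal/mol around the barrier at B3LYP/def2-SVP with the class's median added, as in eight of ten or more of these steps. On this step itself 60.4 kcal/mol with the median added gives 59.7 kcal/mol, 0.2 kcal/mol from the 59.9 kcal/mol at B3LYP-D3(BJ)/def2-SVP: within that allowance; taken as it is, the barrier at B3LYP/def2-SVP misses that at B3LYP-D3(BJ)/def2-SVP by 0.5 kcal/mol; this step is itself among the 31 steps counted.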